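In `COC(OC)[C:8]#[N+:6][N-:3]/[C:4](OC)=[N:5]/C>>COC(OC)[c:8]1[n:5](C)[c:4](OC)[n:3][n:6]1`, one bond has to be made, C8-N5, and none has to break. C8 carries the dimethoxymethyl group, N5 carries the methyl group and C4 the methoxy group. The reactant is an open chain running through C8, N6, N3, C4 and N5, and the new bond joins its two ends. The product has a five-membered ring. As drawn, C4-N5 drops to a single bond, N3-C4 gains double-bond character, and C8-N6, a triple bond in the reactant, becomes a ring bond. The step drawn here, read from left to right, is a ring closure of an N-imidoyl nitrile imine to a 4H-1,2,4-triazole.

How high does the saddle point stand above the reactant? Does that number stay put from one kind of energy to the next, and from one level to the next? The level is ωB97M-V/def2-TZVP//B3LYP-D3(BJ)/def2-SVP in the gas phase, the energies are given in electronic energy and a barrier is counted from the reactant at its lowest located minimum, unless something else is named. On that footing the calculation finds a barrier that comes to 6.6 kcal/mol in electronic energy above the reactant at its lowest located minimum at ωB97M-V/def2-TZVP//B3LYP-D3(BJ)/def2-SVP in the gas phase.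

Zero-point energy enters with a barrier that comes to 6.0 kcal/mol in electronic energy with zero-point energy above the reactant at its lowest located minimum at ωB97M-V/def2-TZVP//B3LYP-D3(BJ)/def2-SVP in the gas phase. Enthalpy brings a barrier that comes to 5.6 kcal/mol in enthalpy above the reactant at its lowest located minimum at ωB97M-V/def2-TZVP//B3LYP-D3(BJ)/def2-SVP in the gas phase. The harmonic free energy brings a barrier that comes to 6.6 kcal/mol in free energy (harmonic, 1 atm) above the reactant at its lowest located minimum at ωB97M-V/def2-TZVP//B3LYP-D3(BJ)/def2-SVP in the gas phase. Changing the standard state gives a barrier that comes to 6.6 kcal/mol in free energy (harmonic, 1 M) above the reactant at its lowest located minimum at ωB97M-V/def2-TZVP//B3LYP-D3(BJ)/def2-SVP in the gas phase. The treatment of low modes after Grimme places the entropy of each vibration between that of a harmonic oscillator and that of a free rotor, the closer to the rotor the softer the vibration, while zero-point energy and enthalpy stay harmonic. This treatment yields a barrier that comes to 6.5 kcal/mol in free energy (low modes after Grimme, 1 atm) above the reactant at its lowest located minimum at ωB97M-V/def2-TZVP//B3LYP-D3(BJ)/def2-SVP in the gas phase. With the molar standard state, the saddle point stands at a barrier that comes to 6.5 kcal/mol in free energy (low modes after Grimme, 1 M) above the reactant at its lowest located minimum at ωB97M-V/def2-TZVP//B3LYP-D3(BJ)/def2-SVP in the gas phase.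

The geometries can stay as they are while the level of the energy is exchanged. Side by side, on the geometries optimised at B3LYP-D3(BJ)/def2-SVP, the saddle point's and those of the minima on both sides, the barrier in electronic energy above the reactant at its lowest located minimum in the gas phase comes to 8.2 kcal/mol at B3LYP-D3(BJ)/def2-SVP, 8.5 kcal/mol at M06-2X/6-311+G(d,p), 8.8 kcal/mol at M06-2X/6-31G(d), 8.0 kcal/mol at ωB97X-D/def2-SVP and 6.6 kcal/mol at ωB97M-V/def2-TZVP. Taken singly, set against B3LYP-D3(BJ)/def2-SVP, ωB97X-D/def2-SVP//B3LYP-D3(BJ)/def2-SVP moves the barrier, counted from the reactant at its lowest located minimum, by 0.2 kcal/mol: the two values count as about the same; both barriers are in electronic energy in the gas phase. Next, set against B3LYP-D3(BJ)/def2-SVP, M06-2X/6-311+G(d,p)//B3LYP-D3(BJ)/def2-SVP moves the barrier, counted from the reactant at its lowest located minimum, by 0.3 kcal/mol: the two values count as about the same; both barriers are in electronic energy in the gas phase. In the same way, set against B3LYP-D3(BJ)/def2-SVP, M06-2X/6-31G(d)//B3LYP-D3(BJ)/def2-SVP moves the barrier, counted from the reactant at its lowest located minimum, by 0.6 kcal/mol: the two values count as about the same; both barriers are in electronic energy in the gas phase.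

The step ends with a reaction energy of -53.2 kcal/mol in electronic energy between the minima at the two ends of the path at B3LYP-D3(BJ)/def2-SVP in the gas phase. The same step shows a reaction energy of -60.9 kcal/mol in electronic energy between the minima at the two ends of the path at ωB97M-V/def2-TZVP//B3LYP-D3(BJ)/def2-SVP in the gas phase.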